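In `C[C:8](N/[C:5](C)=[CH:6]/O)=[O:9]>>C[C:8]12N[C:5]1(C)[CH:6](O)[O:9]2`, the bonds to make are C8-C5 and C6-O9. The class of this step gathers steps that start from one molecule, drawn from a public data set and recomputed alike, in each of which, as here, a carbon-carbon bond forms, a carbon-oxygen bond forms, a carbon-carbon double bond becomes a single bond and a carbon-oxygen double bond becomes a single bond. Membership goes by the changing bonds and by which of them share an atom, not by what else the molecule bears; the largest member has 9 non-hydrogen atoms. The reactant is one open-chain molecule, built around a nitrogen that bears one hydrogen. On one side of that nitrogen stands an amide carbonyl: C8 carries a methyl group and is double-bonded to O9. On the other side stands an enol: C5 carries a methyl group and is double-bonded to C6, and C6 carries one hydrogen and a hydroxyl group. The nitrogen is the one atom linking C8 and C5. C5-C6 drops to a single bond, and C8-O9 drops to a single bond. At the saddle point the reacting atoms form a ring of four atoms. The product is a bicycle whose two rings share the new C8-C5 bond: a three-membered ring of C8, C5 and the nitrogen, and a four-membered ring of C8, C5, C6 and O9. C8 now bears its methyl group, the nitrogen, C5 and O9; C5 bears its methyl group, the nitrogen, C8 and C6. C6 now bears O9, C5, its hydroxyl group and its hydrogen, and O9 bridges C8 and C6. Gas phase, electronic energies, barriers from the minimum at the reactant end of the path; the geometries come from B3LYP-D3(BJ)/def2-SVP. This step's barrier is 77.3 kcal/mol at M06-2X/def2-TZVP and 75.0 kcal/mol at ωB97M-V/def2-TZVP: it moves by -2.3 kcal/mol. Its class, 118 steps computed alike, has a median of -1.8 kcal/mol for that change, with eight of ten from -2.7 kcal/mol to -0.7 kcal/mol: this step lies inside that span. For a next step computed alike expect the barrier at ωB97M-V/def2-TZVP within 1.1 kcal/mol of its barrier at M06-2X/def2-TZVP plus the class's median: it held in eight of ten or more of these steps. With nothing added this step's barriers at M06-2X/def2-TZVP and at ωB97M-V/def2-TZVP lie 2.3 kcal/mol apart; the class's median added gives a sum of 75.5 kcal/mol, 0.5 kcal/mol away: within the allowance. This step belongs to the 118 steps counted.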